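Take this structure, `O=[C:3](O)[C@H:8]1[CH2:5][CH2:2][C@@H:4]([O:1]c2nc3nc(-c4ccc(N5CCCC5)cc4)c(Cl)cc3[nH]2)[CH2:7][CH2:6]1`, and walk along it with me. Begin at the pyrrolidine ring, whose nitrogen is bonded to a benzene ring. Opposite that nitrogen, the benzene ring joins a fused aromatic system of nitrogen-bearing rings, and the carbon next to that junction carries a chlorine. At the far end of the fused system, a ring carbon flanked by nitrogens holds the ether oxygen O1. O1 leads to C4, and C4 belongs to the saturated carbon ring C8-C5-C2-C4-C7-C6, the moving part. Opposite C4, C8 carries C3, the carbon of a carboxylic acid. A student asks: what does that saturated ring do when it moves? What happens here is a cyclohexane ring moving out of its chair. A forecaster saw the drawing and the motion alone, and the calculation came afterwards. Both energies and geometries were produced by OrbMol v2 (a neural network potential).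

The forecaster began with the bare ring as a baseline, with a crest shaped like a half-chair and a twist-boat some way below it, and then asked how the groups shifted both values. It saw that the groups lay cis across the ring, which put the acid axial and the oxygen equatorial, and it judged that this was not the best chair, since the axial acid rubbed against axial hydrogens on the ring. That strain, it reasoned, eased as the ring twisted and C3 swung out to a more splayed position, leaving the start sitting a little high and pulling both the barrier and the end energy slightly below the bare ring's values. The oxygen on C4 seemed small at its point of attachment, adding little strain, and the forecaster expected the ether to hold its orientation, with the aromatic plane staying roughly syn to the hydrogen on C4. The aromatic tail, the chlorine and the pyrrolidine ring it set aside as remote spectators. It allowed that the cis arrangement brought the acid nearer the ether or a ring nitrogen across the boat-like ring, and that a weak attraction in the gas phase might help, but the distance looked long and it counted on little from that. It therefore settled on a barrier and a twist-boat energy each a little under the bare ring's.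

Now the calculation. From the chair the ring passes to a twist-boat. In the chair, C3 on C8 is axial and O1 on C4 is equatorial. A chair with an axial group need not be the lower of the ring's two chairs. The total pucker of the ring goes from 0.57 Å in the chair to 0.60 Å at the top and to 0.78 Å in the twist-boat. Energies are gas-phase electronic energy, counted from the first minimum, unless said otherwise. The ring makes a climb of 10.6 kcal/mol in electronic energy to the saddle point, and the same step carries a barrier of 10.5 kcal/mol in free energy at 298 K, Grimme's treatment of low modes. The barrier is that of one initial conformer. On the barrier in electronic energy the forecaster gave 10.0 kcal/mol, which is 0.6 kcal/mol too low.

The second minimum sits 5.4 kcal/mol above the first in electronic energy. In free energy at 298 K, the end minus the start is 4.7 kcal/mol. The guess for the end minus the start in electronic energy, 4.5 kcal/mol, proved 0.9 kcal/mol too low. The potential stands in for ωB97M-V with def2-TZVPD. From the twist-boat, the ring needs 5.2 kcal/mol in electronic energy for the reverse step. The step ends before the other chair, which was not computed.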